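`Fc1cc(F)c[c:2]([N+:6]#[C-:3])c1`

Which bonds change at C2, the ring carbon that carries the isocyano group, in the step `Fc1cc(F)c[c:2]([N+:6]#[C-:3])c1>>Fc1cc(F)c[c:2]([C:3]#[N:6])c1`? The step drawn here, read from left to right, is a rearrangement of an isocyanide to a nitrile.

The reactant is a difluorophenyl isocyanide: a benzene ring with two fluorine substituents and the isocyano group. C2 is bonded to N6 and to two ring carbons, each of which bears a hydrogen atom. Beyond these two stand the carbons that bear fluorine, and the ring position opposite C2 bears hydrogen. N6 is bonded to C2 and joined to C3 by a triple bond. N6 carries a formal positive charge and C3 a formal negative charge, and C3 is the end atom of the group, with N6 as its only partner. The product is a difluorobenzonitrile, in which the ring carries a cyano group. On this side C2-C3 forms. C2-N6 breaks. C3 now stands between C2 and N6, and N6 is the end atom, triply bonded to C3. Formal charges appear on neither atom of the cyano group.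

One set of geometries, optimised at B3LYP-D3(BJ)/def2-SVP, serves both levels; a reaction energy is the difference between the reactant and the product, each at its lowest located minimum; the comparison is of electronic energies in the gas phase. This step's reaction energy is -19.2 kcal/mol at B3LYP-D3(BJ)/def2-SVP and -20.7 kcal/mol at B3LYP-D3(BJ)/def2-TZVP; that is a shift of -1.5 kcal/mol. For this class (192 counted steps), the same change of level shifts the reaction energy by -1.6 kcal/mol in the median, by -1.7 kcal/mol to -1.3 kcal/mol in eight of ten; this step, one of those counted, lies inside that span. For a further step of this class, its reaction energy at B3LYP-D3(BJ)/def2-SVP less 1.6 kcal/mol stands for the one at B3LYP-D3(BJ)/def2-TZVP, usually to within 0.3 kcal/mol, as far as that span reaches from the median; that margin is on the change of level alone. Applied to this step, the rule turns -19.2 kcal/mol into -20.8 kcal/mol (less 1.6 kcal/mol); the value computed at B3LYP-D3(BJ)/def2-TZVP is -20.7 kcal/mol, 0.1 kcal/mol away, inside the margin.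

How often such an estimate holds was counted on some computed cases of the class; for further cases it may hold less often.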